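Reaction for these notes: `C1NCCC(C1)n1nn[c:7](c1)[O-:8].c1c(F)ccc(c1)[CH2:3][Br:9]>>C1CNCCC1n1nn[c:7]([O:8][CH2:3]c2ccc(cc2)F)c1.[Br-:9]`. Reading the left side, O8 carries the negative charge and is bonded to C7 of a triazole. The triazole has five ring atoms, three of them nitrogen, and one nitrogen carries a piperidine ring. On the other partner, C3 is a methylene carbon bearing Br9 and a benzene ring, with fluorine para to C3. Two drawn bonds change: O8-C3 forms and C3-Br9 breaks, which releases bromide. The step is a halide displacement at carbon by an aryloxide.

What can be said before any calculation? The forecaster pictured O8 attacking C3 from the side opposite Br9. The forecaster reasoned that the charge on O8 would spread into the triazole ring and that this would raise the barrier. The benzene ring on C3 should offset this by conjugating with the p-type orbital developing at the saddle point. The forecaster expected bromide to be a good leaving group. The forecaster expected the transition state to be somewhat early to balanced, and it thought that the benzylic carbon would make it loose.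

Now the transition state: how long are the two bonds to C3? The computed structure shows O8-C3 at 2.12 Å and C3-Br9 at 2.42 Å at the transition state. For scale, the calculation gives a C3-Br9 distance of 1.99 Å at the reactant end of the path, and O8-C3 measuring 1.46 Å at the path's product end. The blind guess of 2.02 Å for O8-C3 in the transition structure came out 0.10 Å too short. The guess of 2.34 Å for C3-Br9 was 0.08 Å too short.

Lengths are one measure, and bond orders are another. GFN2-xTB supplied both the charges and the Wiberg bond orders. The saddle point has O8-C3 with a bond order of 0.27 at the transition state and C3-Br9 with a bond order of 0.49. Beside them stands O8-C7 with a bond order of 1.29.

Which partner gives up electrons? Here the aryloxide has given up charge at the saddle point, and the fluorobenzyl bromide has taken up charge at the transition state.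

Last question for my notes: how high is this step?

The source of both geometries and energies is the neural network potential OrbMol v2. For the energy, counting starts at the partners' complex, in gas-phase electronic energy, unless said otherwise. The calculation returns a barrier of 9.6 kcal/mol. The blind forecast of 11.0 kcal/mol for the barrier ended up 1.4 kcal/mol too high. The path was traced from one initial conformer. The potential imitates ωB97M-V in def2-TZVPD.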